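`N#C[C@H:6]1[C:4](=O)[CH:9]=[C:5]1Oc1ccccc1`

Let us start with what sits around the ring on the board. We have a four-membered ring of C4, C6, C5 and C9. C4 bears the carbonyl oxygen, C6 bears the cyano group and one hydrogen, C5 bears the phenoxy group, and C9 bears one hydrogen and shares the ring double bond with C5. Here is the step as drawn: `N#C[C@H:6]1[C:4](=O)[CH:9]=[C:5]1Oc1ccccc1>>N#C/[CH:6]=[C:5](\Oc1ccccc1)[CH:9]=[C:4]=O`. Reading across the arrow, C4-C6 breaks, C5-C6 rises to a double bond, C4-C9 rises to a double bond, and C9-C5 drops to a single bond. As drawn, from left to right, this step is an electrocyclic ring opening of a cyclobutenone to a vinylketene.

How high should this climb be from the structures alone? The forecaster reasoned that the ring and what it took to be a partial loss of carbonyl character should set the barrier. It expected the cyano group on C6 to stabilise the developing partly anionic character at C6 and so to ease the opening. The forecaster judged that the phenoxy group on C5 would help the saddle point only modestly. It concluded that the barrier would lie a little below that of the unsubstituted ring. The forecaster thought that opening would give up the closed ring and a strong carbonyl bond to gain a cumulated ketene, but it was mistaken about the carbonyl bond, which is kept in the ketene. It expected the conjugated open product to pull the balance down, and it guessed a reaction close to thermoneutral and marginally uphill.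

Now we need a reference for our energies: barriers are counted from the minimum at the reactant end of the path; unless something else is named they are given in electronic energy, in the gas phase, at ωB97M-V/def2-TZVP//B3LYP-D3(BJ)/def2-SVP. The calculation places the saddle point at a barrier of 18.6 kcal/mol in electronic energy above the minimum at the reactant end of the path at ωB97M-V/def2-TZVP//B3LYP-D3(BJ)/def2-SVP in the gas phase. The height of the climb: the blind forecast of 27.0 kcal/mol for the barrier in electronic energy above the minimum at the reactant end of the path at ωB97M-V/def2-TZVP//B3LYP-D3(BJ)/def2-SVP in the gas phase lies 8.4 kcal/mol over the calculated value.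

We can now walk through the other kinds of energy for this same saddle point. With the zero point included, we write a barrier of 17.2 kcal/mol in electronic energy with zero-point energy above the minimum at the reactant end of the path at ωB97M-V/def2-TZVP//B3LYP-D3(BJ)/def2-SVP in the gas phase. Enthalpy comes next, with a barrier of 17.1 kcal/mol in enthalpy above the minimum at the reactant end of the path at ωB97M-V/def2-TZVP//B3LYP-D3(BJ)/def2-SVP in the gas phase. The next quantity is the one that enters the rate constant of a step, in the exponent. The harmonic treatment gives a barrier of 17.7 kcal/mol in free energy (harmonic, 1 atm) above the minimum at the reactant end of the path at ωB97M-V/def2-TZVP//B3LYP-D3(BJ)/def2-SVP in the gas phase. Treating the low modes after Grimme, we arrive at a barrier of 17.4 kcal/mol in free energy (low modes after Grimme, 1 atm) above the minimum at the reactant end of the path at ωB97M-V/def2-TZVP//B3LYP-D3(BJ)/def2-SVP in the gas phase. The other standard state puts a barrier of 17.7 kcal/mol in free energy (harmonic, 1 M) above the minimum at the reactant end of the path at ωB97M-V/def2-TZVP//B3LYP-D3(BJ)/def2-SVP in the gas phase on the board. Its counterpart with the Grimme treatment is a barrier of 17.4 kcal/mol in free energy (low modes after Grimme, 1 M) above the minimum at the reactant end of the path at ωB97M-V/def2-TZVP//B3LYP-D3(BJ)/def2-SVP in the gas phase.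

That leaves the open product. The step carries a reaction energy of -1.4 kcal/mol in electronic energy between the minima at the two ends of the path at ωB97M-V/def2-TZVP//B3LYP-D3(BJ)/def2-SVP in the gas phase. The step also carries a reaction energy of -4.5 kcal/mol in electronic energy between the minima at the two ends of the path at B3LYP-D3(BJ)/def2-SVP in the gas phase. The blind forecast of 1.0 kcal/mol for the reaction energy in electronic energy between the minima at the two ends of the path at ωB97M-V/def2-TZVP//B3LYP-D3(BJ)/def2-SVP in the gas phase lies 2.4 kcal/mol over the calculated value.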